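`C=C/[CH:3]=[N+:8](\C)[CH2-:6].CO[CH:9]=[CH2:7]>>C=C[C@H:3]1[N:8](C)[CH2:6][C@H:9](OC)[CH2:7]1`

`CC(=O)/[CH:3]=[N+:8](\C)[CH2-:6].CO[CH:9]=[CH2:7]>>CO[C@H:9]1[CH2:6][N:8](C)[C@H:3](C(C)=O)[CH2:7]1`

The two reactions drawn here belong to one class: read from left to right, each is a 1,3-dipolar cycloaddition of an azomethine ylide to an alkene.

One group separates these two reactions: the vinyl member carries a vinyl group on C3 of the ylide, and the acetyl member carries an acetyl group on that same atom. Everything else in the drawings is shared. Each ylide is a chain of C3, N8 and C6, with a methyl group on N8, a formal plus charge on N8 and a formal minus charge on the methylene end C6. C3 carries one hydrogen besides the changed group. The partner in both reactions is methyl vinyl ether, whose alkene is C7-C9: C7 is the bare methylene end and C9 carries the methoxy group. Two bonds form, C3-C7 and C6-C9, and no bond breaks. As drawn, C3-N8 and C7-C9 each drop to a single bond. The changed group sits directly on C3, an atom that takes on one of the new bonds, and it stays outside the new ring. The products are neutral pyrrolidines: a ring of five atoms, N8, C3, C7, C9 and C6, with the methyl group on N8, the methoxy group on C9 and the changed group on C3.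

All barriers here are electronic energies in the gas phase; each structure is the one optimised at B3LYP-D3(BJ)/def2-SVP, whatever the level of its energy; at 1.0 kcal/mol or less a gap counts as too close to call; the two barriers have the same kind of zero: the separated molecules.

At M06-2X/def2-TZVP the calculation gives 5.0 kcal/mol for the vinyl member and 9.2 kcal/mol for the acetyl member: the vinyl member has the lower barrier, by 4.2 kcal/mol.

At ωB97M-V/def2-TZVP, the vinyl member has a barrier of 4.2 kcal/mol and the acetyl member one of 8.7 kcal/mol; the gap is 4.5 kcal/mol, and the lower barrier is the vinyl member's.

Going from M06-2X/def2-TZVP to ωB97M-V/def2-TZVP, the barrier of the vinyl member moves by -0.8 kcal/mol, that of the acetyl member by -0.5 kcal/mol: the gap (the acetyl member's barrier less the vinyl member's) goes from +4.2 kcal/mol to +4.5 kcal/mol and so moves by 0.3 kcal/mol.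

Among 93 counted pairs that 110 reactions of the class form, a single barrier moves by a median of 0.2 kcal/mol, the gap of a pair by a median of 0.2 kcal/mol, signs left aside; eight of ten gaps stay within 0.4 kcal/mol; among the 60 pairs with a called gap at M06-2X/def2-TZVP the order is the same at ωB97M-V/def2-TZVP for 56, the other way round for none and too close to call for 4; this pair is among those counted.

Turning to a further pair of the class, what the gap is at M06-2X/def2-TZVP serves as the estimate at ωB97M-V/def2-TZVP, and eight of ten stay within 0.4 kcal/mol of that; a single barrier moves no further here than a gap: 0.2 kcal/mol in the median against 0.2 kcal/mol; what is counted is what the change of level does to a pair's gap, not the error of either level.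

Worked on this pair: a move of 0.3 kcal/mol, within the allowance of 0.4 kcal/mol; the vinyl member has the lower barrier at M06-2X/def2-TZVP and at ωB97M-V/def2-TZVP alike: the order holds.

How often such an estimate holds was counted on some computed cases of the class; for further cases it may hold less often.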